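Which bonds does the step `C=C[C:9]#[N+:1][O-:5].C[C:8](C(F)(F)F)=[O:2]>>C=C[C:9]1=[N:1][O:5][C@:8](C)(C(F)(F)F)[O:2]1` make and break, and what stands at its reacting atoms?

As drawn, from left to right, this step is a 1,3-dipolar cycloaddition of a nitrile oxide to a carbonyl group.

The bonds to make are C9-O2 and O5-C8. No two bonded atoms come apart in the drawing; instead, C9-N1 drops from a triple to a double bond, and O2-C8 drops to a single bond. The nitrile oxide `C=C[C:9]#[N+:1][O-:5]` is an open chain: C9 bears a vinyl group and is joined to N1, which carries a formal positive charge, and N1 is joined to O5, which carries a formal negative charge. The ketone `C[C:8](=[O:2])C(F)(F)F` has C8 as its carbonyl carbon, bearing a methyl group and a trifluoromethyl group, and O2 as its carbonyl oxygen. The two molecules become the single product `C=C[C:9]1=[N:1][O:5][C@:8](C)(C(F)(F)F)[O:2]1`, which holds a ring of five atoms, running C9, N1, O5, C8, O2 and closing back to C9. N1 and O5 carry no formal charge there. C8 now has four different partners, namely O2, O5, the methyl group and the trifluoromethyl group, and the product is drawn as one configuration at this stereocentre.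

The geometries come from B3LYP-D3(BJ)/def2-SVP and stay the same at both levels; each reaction energy is taken between the separate, relaxed molecules of the two sides; the energies are electronic, in the gas phase. At M06-2X/def2-TZVP this step's reaction energy is -42.1 kcal/mol; at ωB97M-V/def2-TZVP it is -44.3 kcal/mol, a shift of -2.2 kcal/mol. Within the class, over 73 counted steps, the shift has its median at -2.1 kcal/mol; -2.7 kcal/mol to -1.2 kcal/mol holds eight of ten; among those counted, this step lies inside that span. On a further step of the class, the reaction energy at ωB97M-V/def2-TZVP is estimated as the one at M06-2X/def2-TZVP less 2.1 kcal/mol, usually to within 0.9 kcal/mol (how far that span reaches from its median); it is the shift's spread that the margin measures: how near either level comes to the true value is another matter. This step by the rule: -42.1 kcal/mol less 2.1 kcal/mol comes to -44.2 kcal/mol; at ωB97M-V/def2-TZVP the calculation gives -44.3 kcal/mol, 0.1 kcal/mol away, inside the margin.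

How often such an estimate holds was counted on some computed cases of the class; for further cases it may hold less often.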